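Which bonds have to be made and broken in `O=[C:5]=[CH:2]F.C1CO[CH:7]=[CH:3]C1>>O=[C:5]1[C@H:2](F)[C@H:3]2CCCO[C@@H:7]12`, and how far does its barrier depend on the kind of calculation?

As drawn, from left to right, this step is a [2+2] cycloaddition of a ketene with an alkene to a cyclobutanone.

Two bonds have to be made, C2-C3 and C5-C7, and each joins one molecule to the other. Two bonds within the partners change as well: C2-C5 drops to a single bond, and C7-C3 drops to a single bond.

Now the two partners. The ketene `O=[C:5]=[CH:2]F` has C5 joined to the oxygen atom by one double bond and to C2 by another. C2 carries fluorine and one hydrogen. The alkene `[CH:3]1=[CH:7]OCCC1` is a six-membered ring holding one oxygen atom, and its double bond is C7-C3. C7 is bonded to the ring oxygen and carries one hydrogen. C3 carries one hydrogen and is bonded to a ring methylene group, and three methylene groups link C3 to the ring oxygen.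

Each new bond pairs a ketene carbon with an alkene carbon. C2, the carbon with the fluorine, is joined to C3. C5, the carbon with the exocyclic oxygen, is joined to C7, the carbon next to the ring oxygen.

What is new in the product `O=[C:5]1[C@H:2](F)[C@H:3]2CCCO[C@@H:7]12` is a four-membered ring of C2, C3, C7 and C5, with a carbon-oxygen double bond on C5. This ring shares C7-C3 with the six-membered ring, so the product is a fused bicycle. C2, C3 and C7 are drawn as defined stereocentres.

The geometries come from B3LYP-D3(BJ)/def2-SVP; the barriers, electronic energies in the gas phase, count from the separated molecules. +6.3 kcal/mol: by so much this step's barrier moves from B3LYP-D3(BJ)/def2-SVP, 13.3 kcal/mol, to ωB97M-V/def2-TZVP, 19.6 kcal/mol. That move has a median of +5.5 kcal/mol in its class (87 steps computed alike) and runs from +4.8 kcal/mol to +6.7 kcal/mol in eight of ten: this step lies inside that span. Add the class's median to a barrier at B3LYP-D3(BJ)/def2-SVP: in eight of ten or more of these steps the sum lay within 1.2 kcal/mol of the barrier at ωB97M-V/def2-TZVP; on a next step of the class allow for as much. This step's own sum, 18.8 kcal/mol, misses its barrier at ωB97M-V/def2-TZVP by 0.8 kcal/mol: within the allowance; with nothing added the two barriers lie 6.3 kcal/mol apart; this step is one of the 87 steps counted.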